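An aryl group is what stands out at the reacting atoms of `Fc1cccc([C:6]([CH2:8][CH2:1][CH:4]=[CH2:7])=[CH2:5])c1>>Fc1cccc([C:6](=[CH2:8])[CH2:5][CH2:7][CH:4]=[CH2:1])c1`: C6 carries a phenyl ring with a fluorine meta to that attachment, and every other reacting atom carries hydrogens alone. The step drawn here, read from left to right, is a Cope rearrangement. The reactant is an open chain of six carbons, running C5, C6, C8, C1, C4 and C7 in that order. C5 is a methylene end joined to C6 by a double bond. C6 has no hydrogen, and its three neighbours are C5, C8 and the aryl ring. C8 and C1 are two methylene carbons, and they separate that double bond from the second one, C4-C7. C4 bears one hydrogen, and C7 is the other methylene end. The aryl ring and its fluorine take part in no bond change. The two chain ends are the atoms that link up: C7-C5 forms. In the same step C1-C8, the single bond in the middle of the chain, breaks. C7-C4 drops to a single bond, C6-C5 drops to a single bond, C4-C1 rises to a double bond and C8-C6 rises to a double bond. At the saddle point the six reacting atoms form a ring of six atoms, in a boat shape. In the product, C6 still bears the aryl ring and now has C8 as its methylene end, C5 and C7 are the linked methylene carbons, and C4 keeps its one hydrogen with C1 as the new methylene end. Read without labels, the product is the same molecule as the reactant. Gas phase, electronic energies, barriers from the reactant at its lowest located minimum; the geometries come from B3LYP-D3(BJ)/def2-SVP. From B3LYP/def2-SVP to B3LYP-D3(BJ)/def2-SVP this step's barrier goes from 41.2 kcal/mol to 37.8 kcal/mol: by -3.4 kcal/mol. Eight of ten of the 506 steps of its class computed alike show a move between -5.0 kcal/mol and -1.6 kcal/mol, with a median of -2.6 kcal/mol: this step lies inside that span. Add the class's median to a barrier at B3LYP/def2-SVP: in eight of ten or more of these steps the sum lay within 2.4 kcal/mol of the barrier at B3LYP-D3(BJ)/def2-SVP; on a next step of the class allow for as much. Tried on this step: 38.6 kcal/mol expected, 37.8 kcal/mol found at B3LYP-D3(BJ)/def2-SVP: off by 0.8 kcal/mol, inside the allowance.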